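`NC(=O)[C@@H:3]1[NH:6][CH2:2]1`

Which bonds change in this step, how far apart do its barriers lie in two kinds of calculation, where does it stand among the steps of its class, and what is there to allow for on a next step? A primary amide group sits on C3, which also bears one hydrogen and is a member of a ring with N6 and C2, as drawn in `NC(=O)[C@@H:3]1[NH:6][CH2:2]1>>NC(=O)[CH2:3][NH+:6]=[CH-:2]`. This step is classed by the bonds that change in it: a carbon-hydrogen bond forms, a carbon-carbon bond breaks, a carbon-hydrogen bond breaks and a carbon-nitrogen single bond becomes a double bond; the other members are steps that start from one molecule, taken from two public data sets and computed anew, that share this pattern. The class takes in which changing bonds share an atom and leaves out all else in a structure; in size the members go up to 10 non-hydrogen atoms. The reactant is one neutral molecule whose ring has three members, one nitrogen and two carbons. N6 bears one hydrogen and is bonded to both ring carbons, and C2 bears two hydrogens, one of them H2. In the step C2-H2 breaks and C3-H2 forms, which places H2 on the carbon that carries the amide group. C3-C2 breaks and the ring opens. C2-N6 rises to a double bond. The product is an open chain in which C3 is a methylene carbon, N6 bears one hydrogen and a formal positive charge, and C2, at the end of the chain, bears one hydrogen and a formal negative charge. Electronic energies in the gas phase, barriers from the minimum at the reactant end of the path; both levels on geometries from B3LYP-D3(BJ)/def2-SVP. This step's barrier is 73.9 kcal/mol at B3LYP-D3(BJ)/def2-SVP and 72.2 kcal/mol at ωB97M-V/def2-TZVP: it moves by -1.7 kcal/mol. Eight of ten of the 94 steps of its class computed alike show a move between +0.8 kcal/mol and +9.3 kcal/mol, with a median of +5.3 kcal/mol: this step lies under the lower end of that span. What carries over to a next step computed alike is the barrier at B3LYP-D3(BJ)/def2-SVP plus the class's median, with an allowance of 4.5 kcal/mol, as an estimate of the barrier at ωB97M-V/def2-TZVP: it held in eight of ten or more of these steps. Taken as it is, this step's barrier at B3LYP-D3(BJ)/def2-SVP misses the one at ωB97M-V/def2-TZVP by 1.7 kcal/mol; the sum with the median, 79.2 kcal/mol, is 7.0 kcal/mol off, outside the allowance; here the barrier at B3LYP-D3(BJ)/def2-SVP taken as it is lies nearer than the sum. This step is one of the 94 steps counted.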